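`CC[CH:8]=[N+:3]=[N-:4].CC[C:9](C)=[S:1]`

Question: which bonds does this step make and lose, and what margin belongs to a further step of its class? An ethyl group and one hydrogen sit on C8 of the diazo compound `CC[CH:8]=[N+:3]=[N-:4]`, where C8 is doubly bonded to N3, which carries the positive formal charge, and N3 is doubly bonded to the terminal N4, which carries the negative one. An ethyl group and a methyl group sit on C9 of `CC[C:9](C)=[S:1]`, whose double bond runs to S1. The right-hand side is one molecule, `CC[C@@H:8]1[N:3]=[N:4][C@:9](C)(CC)[S:1]1`. The step drawn here, read from left to right, is a 1,3-dipolar cycloaddition of a diazo compound to a thiocarbonyl group. The product is a five-membered ring of S1, C8, N3, N4 and C9, with a nitrogen-nitrogen double bond between N3 and N4 and no formal charges. Two bonds form: C8-S1 and N4-C9. C8-N3 drops to a single bond, and S1-C9 drops to a single bond. No bond breaks outright. C8 now carries four different substituents, as does C9: each is a stereocentre, with its configuration specified as drawn. The comparison is of electronic energies in the gas phase; the geometries come from B3LYP-D3(BJ)/def2-SVP and stay the same at both levels; a reaction energy is the difference between the separate, relaxed molecules of the two sides. At B3LYP-D3(BJ)/def2-SVP this step's reaction energy is -35.3 kcal/mol; at ωB97M-V/def2-TZVP it is -40.5 kcal/mol, a shift of -5.2 kcal/mol. For this class (71 counted steps), the median shift is -5.2 kcal/mol, with eight of ten between -6.2 kcal/mol and -4.2 kcal/mol; this step, one of those counted, lies inside that span. Given a further step of the class, the class's rule gives that step's reaction energy at ωB97M-V/def2-TZVP as the one at B3LYP-D3(BJ)/def2-SVP less 5.2 kcal/mol; 1.0 kcal/mol is the margin, as far as that span reaches from the median; such a margin covers the move from one level to the other and says nothing of the error left at the second. Worked on this step, -35.3 kcal/mol less 5.2 kcal/mol makes -40.5 kcal/mol: the value at ωB97M-V/def2-TZVP, to the tenth.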